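In the reactant `O[C:5]([O:4][C:7]#[N:9])=[CH2:1]`, C5 carries three things: a hydroxyl group, the methylene end C1 through a double bond, and the oxygen O4. O4 in turn holds the cyano carbon C7, and C7 is triply bonded to the terminal nitrogen N9. In the product `O[C:5](=[O:4])[CH2:1][N+:9]#[C-:7]`, the same nitrogen sits on C1, and C7 has become the terminal carbon of an isocyano group with a formal negative charge, next to a formally positive N9.

Which bonds must change for that? C1-N9 forms and O4-C7 breaks. C5-O4 rises to a double bond, giving the carboxylic acid group, and C5-C1 drops to a single bond. The hydroxyl group on C5 stays as it is.

How is the energy of this step counted? The saddle point and the minima on both sides of it were optimised once, and every other level was applied as a single point to those structures. For all that comes next, the level is B3LYP-D3(BJ)/def2-SVP in the gas phase and the energies are given in electronic energy, unless something else is named; a barrier is counted from the minimum at the reactant end of the path.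

How high is the saddle point above the reactant, and what does each level say? In the calculation, the barrier in electronic energy above the minimum at the reactant end of the path in the gas phase, always with the saddle point and the minima on both sides as optimised at B3LYP-D3(BJ)/def2-SVP, comes to 56.0 kcal/mol at B3LYP-D3(BJ)/def2-SVP, 56.4 kcal/mol at B3LYP/def2-SVP and 61.1 kcal/mol at M06-2X/def2-TZVP.

What does the step release or cost between its two ends? The calculation finds a reaction energy of -22.4 kcal/mol in electronic energy between the minima at the two ends of the path at B3LYP-D3(BJ)/def2-SVP in the gas phase. Next to it stands a reaction energy of -22.2 kcal/mol in electronic energy between the minima at the two ends of the path at B3LYP/def2-SVP//B3LYP-D3(BJ)/def2-SVP in the gas phase. The remaining result is a reaction energy of -21.1 kcal/mol in electronic energy between the minima at the two ends of the path at M06-2X/def2-TZVP//B3LYP-D3(BJ)/def2-SVP in the gas phase.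

What is the share of the dispersion term in the barrier? Here, at B3LYP-D3(BJ)/def2-SVP, in electronic energy, the D3(BJ) dispersion term moves the barrier, counted from the minimum at the reactant end of the path, by 0.4 kcal/mol, which counts as about the same.

And how does the barrier differ at the third level from that at the level of the geometry? For this saddle point, in electronic energy in the gas phase, the change from B3LYP-D3(BJ)/def2-SVP to M06-2X/def2-TZVP//B3LYP-D3(BJ)/def2-SVP raises the barrier, counted from the minimum at the reactant end of the path, by 5.1 kcal/mol.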